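`[H]/[N:4]=[CH:3]/[CH:2]1C[C:7]1(N)[CH3:6]>>N[C:7](C/[CH:2]=[CH:3]\[NH2:4])=[CH2:6]` is the first reaction, and `N/[N:12]=[N+:14](\[O-:10])[CH:13]=O>>N/[N:12]=[N:14]\[O:10][CH:13]=O` is the second reaction. How do the barriers of the hydrogen shift that opens an aminocyclopropane and of the formyl shift from nitrogen to oxygen stand to each other in electronic energy, and how do they stand in free energy?

The first reaction starts from `[H]/[N:4]=[CH:3]/[CH:2]1C[C:7]1(N)[CH3:6]`. The molecule is a cyclopropane with substituents on two of its ring carbons. C2 carries one hydrogen and an aldimine group, in which C3 is doubly bonded to N4 and N4 bears a hydrogen of its own. C7 carries an amino group and the methyl group C6, and H6 is one of the three hydrogens on C6. The remaining ring carbon is an unlabelled methylene group, bonded to C2 and to C7 at the start and at the end.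

Three bonds are made or unmade in the drawing. N4-H6 forms, C6-H6 breaks, and C7-C2 breaks, which opens the cyclopropane. The drawn bond orders move round with them. C7-C6 rises to a double bond, C3-C2 rises to a double bond, and N4-C3 drops to a single bond. N4, C3, C2, C7, C6 and H6 are the reacting atoms, and at the saddle point they form a ring of six atoms.

The product `N[C:7](C/[CH:2]=[CH:3]\[NH2:4])=[CH2:6]` is an open chain. The former imine nitrogen N4 is now a primary amino group, attached to C3 of the new double bond between C2 and C3. The former methyl carbon C6 is now a terminal methylene group, doubly bonded to C7, and C7 still bears its own amino group. The unlabelled methylene group links the two ends. Each end of the chain is an enamine; the ring and the imine are gone.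

The second reaction starts from `N/[N:12]=[N+:14](\[O-:10])[CH:13]=O`. It is a chain of three nitrogens. An unlabelled amino group sits on N12, and N12 is doubly bonded to N14. N14 bears a formal positive charge, the oxide oxygen O10 with its formal negative charge, and the formyl group, whose carbon is C13. C13 holds one hydrogen and an unlabelled carbonyl oxygen.

C13-O10 forms and C13-N14 breaks: the formyl group moves from N14 to the neighbouring O10. O10 and N14 stay bonded throughout, drawn single on both sides, and N12 and N14 stay drawn double. At the saddle point three of the four named atoms, C13, O10 and N14, form a ring, and N12 stands outside it.

In the product `N/[N:12]=[N:14]\[O:10][CH:13]=O` both formal charges are gone. N14 has two neighbours, N12 and O10, and O10 bridges N14 and C13 in a formate ester group.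

Read side by side, the drawings have something in common. Each reaction moves one group from one atom to another within one molecule, and each keeps every atom it started with. The differences are many. The first molecule is built of carbon with two nitrogens and contains a ring; the second is a chain of nitrogen and oxygen with a single carbon and carries formal charges. In the first reaction the migrating atom is a hydrogen, and a carbon-carbon bond of the ring goes with it; in the second reaction the migrating group is a formyl group, bound through carbon, and every bond to hydrogen stays where it is.

On the count of molecules and on the part of hydrogen, in the first reaction a hydrogen is among the atoms whose bonds form or break, in the second reaction none is; both start from one molecule and end as one.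

All barriers here stand at ωB97M-V/def2-TZVP on geometries from B3LYP-D3(BJ)/def2-SVP in the gas phase; each barrier is counted from the minimum at the reactant end of the path. A frequency calculation at B3LYP-D3(BJ)/def2-SVP gives the zero-point and thermal terms; the temperature is 298.15 K.

The first reaction's barrier in kcal/mol: electronic energy 27.7; with zero-point energy 24.6; enthalpy 24.2; free energy (harmonic, 1 atm) 25.1; free energy (low modes after Grimme, 1 M) 25.1. The second reaction's barrier in kcal/mol: electronic energy 28.4; with zero-point energy 27.5; enthalpy 27.2; free energy (harmonic, 1 atm) 27.7; free energy (low modes after Grimme, 1 M) 27.9.

Moving the standard state from 1 atm to 1 M leaves both free-energy barriers as they are: in each reaction one species goes in and one saddle point comes out. What is left of the last step once the standard state is set aside, 0.0 in the first reaction and +0.2 kcal/mol in the second, is the low modes' treatment after Grimme.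

For the ring-opening hydrogen shift and the formyl shift, in electronic energy the two barriers lie within 1.0 kcal/mol of each other; in free energy (low modes after Grimme, 1 M) the second reaction's is the higher by 2.8 kcal/mol.

Hydrogen travels in one of them and a formyl carbon in the other: adding zero-point energy moves the first reaction's barrier by -3.1 and the second reaction's by -0.9 kcal/mol: the first reaction's step is the lower by 2.2 kcal/mol.

Counting the bonds to hydrogen off the drawings gives ten in the aminocyclopropane and three in the formyl compound; above 2,500 cm-1 the first reaction has ten modes in the reactant and nine at the saddle point, the second three and three; in both the first count equals the number of bonds to hydrogen atoms.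

C6-H6 breaks in the hydrogen shift, and the modes above 2,500 cm-1 move the first reaction's barrier by -4.3 and the second's by +0.2 kcal/mol: the first reaction's part is the lower by 4.5 kcal/mol; all other modes together move the first's by +1.2 and the second's by -1.1 kcal/mol.

Looking beyond these two molecules, as in 79 of 100 pairs of this kind, the reaction with a hydrogen among the atoms whose bonds form or break has the lower zero-point step. The modes above 2,500 cm-1 are the stretches of the bonds to hydrogen; in the first reaction the hydrogen whose bond breaks has no such stretch at the saddle point, and that stretch's zero-point energy comes off the barrier.

The ring-opening hydrogen shift has many relatives: among the 624 reactions from one molecule, where a hydrogen goes from carbon to nitrogen, the zero-point step has a median of -3.9 and its first and last tenth at -4.9 and -3.1 kcal/mol: the first reaction's, -3.1 kcal/mol, lies just at the last of these two tenths.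

For the formyl shift and its relatives, among the 665 reactions from one molecule with no hydrogen among the atoms whose bonds form or break, whose changing bonds close a ring of three, the zero-point step has a median of -1.8 and its first and last tenth at -2.6 and -1.0 kcal/mol: the second reaction's, -0.9 kcal/mol, lies above the last.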